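Look at `CC(=O)OC[SiH2:9][C:1](C)=[O:2]>>CC(=O)OC[SiH2:9][O:2][C:1]C`: which bonds have to be made and broken? Si9-O2 has to form, and Si9-C1 has to break. The step drawn here, read from left to right, is a 1,2-shift of silicon from carbon to oxygen in an acylsilane.

What is the reactant? Read it from the left: a methyl group on a carbonyl carbon, whose single-bonded oxygen carries a methylene group, so the left end is an ester group. That methylene carbon is bonded to Si9, and Si9 bears two hydrogens as well. The fourth bond of Si9 goes to C1. Now the reacting atoms. What does C1 carry? Three partners: Si9, a methyl group and O2, with a double bond to O2. So C1 and O2 make up a carbonyl group with silicon on its carbon. O2 has a bond to C1 alone, and C1 stands between the two atoms that have to bond. How many atoms change their partners? Three: Si9, C1 and O2. The ester group and the methylene link have no bond on the list of changes, and the same goes for the two hydrogens on Si9 and the methyl group on C1.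

What is new in the product? Si9-O2 is the new bond, and C1-O2 drops to a single bond. O2 now bears Si9 and C1, so a silicon-oxygen-carbon link stands where the carbonyl group stood. C1 now bears two groups alone, O2 and its methyl group, and the product is drawn with a carbene carbon at C1.

On geometries from B3LYP-D3(BJ)/def2-SVP throughout: electronic energies in the gas phase, with barriers from the reactant at its lowest located minimum. At B3LYP-D3(BJ)/def2-SVP this step's barrier is 36.0 kcal/mol, at ωB97M-V/def2-TZVP 29.8 kcal/mol: a move by -6.2 kcal/mol. The class's own record, 81 steps computed alike: a median move of -7.1 kcal/mol, eight of ten from -7.7 kcal/mol to -6.7 kcal/mol: this step lies over the upper end of that span. Add the class's median to a barrier at B3LYP-D3(BJ)/def2-SVP: in eight of ten or more of these steps the sum lay within 0.6 kcal/mol of the barrier at ωB97M-V/def2-TZVP; on a next step of the class allow for as much. For this step the sum is 28.9 kcal/mol and the barrier at ωB97M-V/def2-TZVP 29.8 kcal/mol: 0.9 kcal/mol apart, outside the allowance; with nothing added the two barriers lie 6.2 kcal/mol apart; this step is one of the 81 steps counted.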